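The forecaster reasoned from the drawn step, `COC[N:7]=[N+:8]=[N-:4].CCOC[C:5]#[CH:9]>>CCOC[c:5]1[n:7](COC)[n:8][n:4][cH:9]1`, that the azide end of one molecule would add across the triple bond of the other. The step drawn here, read from left to right, is a 1,3-dipolar cycloaddition of an azide to an alkyne. Partner A is `COC[N:7]=[N+:8]=[N-:4]`, which bears N4, N7 and N8, and partner B is `[CH:9]#[C:5]COCC`, which bears C5 and C9. Read from the drawing, N7 of the azide, the nitrogen that bears the methoxymethyl group, becomes joined to C5, the alkyne carbon that bears the ethoxymethyl group, while the terminal nitrogen N4 becomes joined to C9, the alkyne carbon that carries a hydrogen. The new ring has five atoms: N7, N8, N4, C9 and C5. Both groups stand on neighbouring ring atoms, N7 and C5, and each ether oxygen lies one carbon away from the ring.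

The forecaster expected those neighbouring groups to make the approach of N7 and C5 harder. The forecaster reasoned that neither group would be a strong donor or acceptor conjugated to the reacting atoms. It thought that the ether oxygens would act mainly through induction. It concluded that the electronic driving force would be small, and that the barrier should stay near that of a plain alkyl azide with a plain alkyl-type alkyne. For the lengths, the forecaster mistook N4 for the more nucleophilic end of the azide, which is in fact the substituted nitrogen N7. It expected N4 to pair with the unsubstituted terminal carbon C9, and it expected N4-C9 to be the shorter of the forming bonds. In the forecaster's view N7-C5 would stay longer, since both of its atoms would carry substituents. It reasoned that both bonds would still be distant from their final lengths at the saddle point. It reasoned that the alkyne would have bent by then and that the azide would have begun to lose its linearity. The forecaster concluded that the transition state would sit central on the path.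

The calculation locates a saddle point with a single imaginary frequency of 421i cm-1. Of the stretching of the two forming bonds in the imaginary mode, N7-C5 makes up 37%, and of the stretching of the two forming bonds in the imaginary mode, N4-C9 makes up 63%. Along the path the bonds change in one stage. The bond between the two substituted atoms comes next: the optimised structure has N7-C5 at 2.20 Å at the transition state. The forecast of 2.31 Å for N7-C5 came out 0.11 Å too long, which counts as a hit. At the terminal end of the azide, the same structure has N4-C9 at 2.16 Å. The forecast of 2.20 Å for N4-C9 came out 0.04 Å too long, which counts as a hit. The finished ring carries N7-C5 at 1.37 Å at the product end of the path and N4-C9 at 1.36 Å.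

By bond order is meant the Wiberg bond order in the IAO basis, by charge the IAO charge, at B3LYP-D3(BJ)/def2-SVP. How far have the bonds come at the saddle point? The optimised geometry carries N7-C5 with a bond order of 0.26 at the transition state and N4-C9 with a bond order of 0.31. For the bonds of the partners themselves, the same geometry has C5-C9 with a bond order of 2.54, N7-N8 with a bond order of 1.45 and N8-N4 with a bond order of 2.13. The two forming bonds have made 22% of their change in bond order on average, with a synchronicity of 0.96 at the transition state. At the transition state, N4-C9 and N7-C5 are about equally far along. On where the saddle point lies along the path, the blind forecast that the transition state would be central does not hold: the saddle point is early.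

The energetics remain. The setting, unless another is named: electronic energy, B3LYP-D3(BJ)/def2-TZVP//B3LYP-D3(BJ)/def2-SVP, the gas phase, with a barrier measured from the complex of the two partners. The step as a whole comes with a reaction energy of -62.0 kcal/mol at B3LYP-D3(BJ)/def2-TZVP//B3LYP-D3(BJ)/def2-SVP in the gas phase, in electronic energy, between the minima at the two ends of the path. The 18.1 kcal/mol of electronic energy to distort partner A, the 8.3 kcal/mol of electronic energy to distort partner B and the electronic interaction energy of -16.7 kcal/mol between them add up to the barrier of 9.7 kcal/mol in electronic energy above the separated molecules at B3LYP-D3(BJ)/def2-SVP in the gas phase. Next comes a 17.0 kcal/mol barrier at B3LYP-D3(BJ)/def2-SVP in the gas phase, in electronic energy, above the complex of the two partners. One caution: in a basis of this size each partner borrows the other's basis functions once the two are close, which lowers the complex and the transition state by a few kcal/mol against the separated molecules (basis-set superposition). Going from the gas phase to the SMD (solvation model based on density) continuum model of acetonitrile at B3LYP-D3(BJ)/def2-SVP, in electronic energy, raises the barrier, counted from the separated molecules, by 1.5 kcal/mol. Going from the gas phase to the SMD (solvation model based on density) continuum model of toluene at B3LYP-D3(BJ)/def2-SVP, in electronic energy, moves the barrier, counted from the separated molecules, by 0.3 kcal/mol: the two values count as about the same. The closing figure of the energetics is a 19.7 kcal/mol barrier at B3LYP-D3(BJ)/def2-TZVP//B3LYP-D3(BJ)/def2-SVP in the gas phase, in electronic energy, above the complex of the two partners. The blind forecast of 27.0 kcal/mol for the barrier in electronic energy above the complex of the two partners at B3LYP-D3(BJ)/def2-TZVP//B3LYP-D3(BJ)/def2-SVP in the gas phase came out 7.3 kcal/mol too high.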